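`N#C/[C:4](=[CH:2]/[CH:1]=[CH2:6])[CH:3]=[CH2:8]`

A cyano group sits on C4, one of the two carbons of the central double bond in the chain of `N#C/[C:4](=[CH:2]/[CH:1]=[CH2:6])[CH:3]=[CH2:8]>>N#C[C:4]1=[CH:3][CH2:8][CH2:6][CH:1]=[CH:2]1`. As drawn, from left to right, this step is a 6 pi electrocyclic ring closure. The reactant is an open-chain hexatriene, and its six chain carbons run in the sequence C8, C3, C4, C2, C1, C6. Its three double bonds are C3-C8, C2-C4 and C6-C1, joined through the single bonds C4-C3 and C1-C2. C6 and C8 are methylene ends, each bearing two hydrogens and no other group. C1, C2 and C3 each bear one hydrogen. C4 bears no hydrogen: its neighbours are C2, C3 and the carbon of the cyano group. On the C2-C4 double bond as drawn, the cyano group and C1 lie on opposite sides, which puts C1 and C3 on the same side of that bond. The two ends of the chain are not equivalent: C8 lies two bonds from the cyano-bearing carbon, C6 three bonds. The step joins these two ends, as C6-C8 forms. C3-C8, C2-C4 and C6-C1 each drop to a single bond, and C1-C2 and C4-C3 each rise to a double bond. No bond breaks, and reactant and product are isomers. New in the product is a six-membered carbon ring, in which C6 and C8 are saturated methylene carbons bonded to each other and C4 is an alkene carbon of the ring that bears the cyano group. Electronic energies in the gas phase, barriers from the reactant at its lowest located minimum; both levels on geometries from B3LYP-D3(BJ)/def2-SVP. Between B3LYP/def2-SVP and B3LYP-D3(BJ)/def2-SVP this step's barrier moves by -1.6 kcal/mol: from 29.6 kcal/mol to 28.0 kcal/mol. That move has a median of -1.5 kcal/mol in its class (171 steps computed alike) and runs from -3.3 kcal/mol to -1.0 kcal/mol in eight of ten: this step lies inside that span. In eight of ten or more of these steps the class's median, added to the barrier at B3LYP/def2-SVP, gave the barrier at B3LYP-D3(BJ)/def2-SVP to within 1.8 kcal/mol: on a next step of the class computed alike allow for that much. For this step too the sum came within the allowance: 28.1 kcal/mol, 0.1 kcal/mol from its barrier at B3LYP-D3(BJ)/def2-SVP.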